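The bonds that have to be made and broken are read from the reaction as drawn: `C[C:9](=[O:3])[CH:1]=[C:10]=[O:5].CC[C:4]#[CH:2]>>CC[c:4]1[o:3][c:9](C)[cH:1][c:10](=[O:5])[cH:2]1`. As drawn, from left to right, this step is a [4+2] cycloaddition of an alpha-oxoketene with an alkyne to a 4H-pyran-4-one. Two bonds form, O3-C4 and C10-C2, and no bond breaks outright. The alpha-oxoketene `C[C:9](=[O:3])[CH:1]=[C:10]=[O:5]` carries a methyl group and the ketone oxygen O3 on C9; C9 is joined to C1, which bears one hydrogen, and C1 is joined by a double bond to C10, the ketene carbon that holds O5. The alkyne `[CH:2]#[C:4]CC` is terminal: C2 bears one hydrogen, and C4 bears an ethyl group. O3-C9 drops to a single bond. C9-C1 rises to a double bond. C1-C10 drops to a single bond. C4-C2, a triple bond in the alkyne, is a double bond in the product. The product `CC[c:4]1[cH:2][c:10](=[O:5])[cH:1][c:9](C)[o:3]1` has a six-membered ring of O3, C9, C1, C10, C2 and C4, with the methyl group on C9, the ethyl group on C4 and the carbonyl oxygen O5 on C10. A barrier is counted from the separated molecules; barriers are told in electronic energy, at B3LYP-D3(BJ)/def2-SVP; the geometries are those optimised in the gas phase, and a solvent model enters by single-point energies on them. The barrier of this step is 12.2 kcal/mol in the gas phase, 13.7 kcal/mol in a conductor-like polarizable continuum model of toluene; the shift with the change of medium is +1.5 kcal/mol. Among the steps counted for the class, 277 in all, the median shift of the barrier is +1.4 kcal/mol; eight of ten lie between +0.8 kcal/mol and +1.8 kcal/mol; this step is one of the counted; it lies within that span. Should a further step of the class come up, the barrier in the conductor-like model of toluene is estimated as the one in the gas phase plus 1.4 kcal/mol; the margin on that is 0.6 kcal/mol, the span's greatest distance from the median; the margin is as wide as the shift scatters in the class and says nothing of a model's accuracy. For the step at hand, 12.2 kcal/mol plus 1.4 kcal/mol gives 13.6 kcal/mol; in the conductor-like model of toluene the calculation finds 13.7 kcal/mol, and that leaves 0.1 kcal/mol, inside the margin; the barrier in the gas phase, left as it is, lies 1.5 kcal/mol from the value computed in the conductor-like model of toluene. B3LYP-D3(BJ)/def2-SVP puts this step's gas-phase barrier too low: on the same geometries ωB97M-V/def2-TZVP gives 20.1 kcal/mol.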